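`[H]/N=[C:8](/[O:4]O)[CH:1]=[CH2:2]`

Four reacting atoms, C8, O4, C1 and C2, make up the ring at the saddle point of this step: `[H]/N=[C:8](/[O:4]O)[CH:1]=[CH2:2]>>[H]/N=[C:8]1\[CH2:2][CH:1]1[O:4]O`. The class of this step gathers steps that start from one molecule, drawn from a public data set and recomputed at one level, in each of which, as here, a carbon-carbon bond forms, a carbon-oxygen bond forms, a carbon-oxygen bond breaks and a carbon-carbon double bond becomes a single bond. The sorting looks at the changing bonds and at which of them share an atom, at nothing beyond in the molecule; the members hold up to 10 non-hydrogen atoms.

The reactant, `[H]/N=[C:8](/[O:4]O)[CH:1]=[CH2:2]`, is an open-chain molecule built around C8. As drawn, that carbon carries a double bond to an imino nitrogen bearing one hydrogen, a single bond to O4 and a single bond to C1. O4 is the inner oxygen of a hydroperoxy group, and the outer oxygen of that group bears its hydrogen. C1 and C2 make up a vinyl group attached to C8 through C1: C1 bears one hydrogen, and C2 is a methylene end with two. In the step, the C8-C2 bond forms and the C1-O4 bond forms. The C8-O4 bond breaks, and C1-C2 drops to a single bond. Each of the four reacting atoms lies on two of these changing bonds. The product, `[H]/N=[C:8]1\[CH2:2][CH:1]1[O:4]O`, is new in its three-membered carbon ring of C8, C1 and C2: C8 now bears the imino group outside the ring, C1 bears the hydroperoxy group and one hydrogen, and C2 is a ring methylene.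

The two barriers told here count from the minimum at the reactant end of the path; in this class one molecule passes through the saddle point; all at B3LYP-D3(BJ)/def2-SVP in the gas phase, the geometries and harmonic frequencies too. Zero-point energy is what a molecule's vibrations keep at absolute zero; a barrier takes in its change from starting point to saddle point. This step's barrier: 78.7 kcal/mol in electronic energy, 74.8 kcal/mol with zero-point energy; the correction is -3.9 kcal/mol. 120 of this class's steps give a median correction of -2.5 kcal/mol; their middle four fifths span -3.4 kcal/mol to -1.7 kcal/mol; the step told here lies under that range. A margin of 0.9 kcal/mol around the electronic barrier less 2.5 kcal/mol took in at least four in five of these steps: keep it for a further step. Here: 76.2 kcal/mol with the median correction, 74.8 kcal/mol by the calculation: 1.4 kcal/mol apart, outside the margin.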